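Question: what is the barrier of the step drawn below, and on what does that number depend?

In `O=[N+]([O-])[c:2]1nc[cH:1][n:6][n:3]1` a six-membered ring holds three nitrogen atoms, and two of them, N3 and N6, are bonded to each other. C2 bears the nitro group and is bonded to N3. C1 bears a hydrogen and is bonded to N6. In `[CH:4]#[C:9]c1cccc(OC)c1` the alkyne carbon C9 bears a phenyl ring with a methoxy group in the meta position, and the terminal alkyne carbon C4 bears a hydrogen.

As drawn, the step is `O=[N+]([O-])[c:2]1nc[cH:1][n:6][n:3]1.COc1cccc([C:9]#[CH:4])c1>>COc1cccc(-[c:9]2[c:2]([N+](=O)[O-])nc[cH:1][cH:4]2)c1.[N:6]#[N:3]`. Two bonds form, C2-C9 and C1-C4, and two break, C2-N3 and N6-C1. The nitro group stays on C2 in the new ring. As drawn, from left to right, this step is a Diels-Alder reaction of a triazine or pyridazine with an alkyne in which dinitrogen leaves in the same kinetic step. From the saddle point the path followed at this level leads down to the aromatic ring and dinitrogen and passes the bicyclic adduct's geometry without stopping at a minimum.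

How high is the saddle point of this step? How does that height vary with the kind of energy and with the point from which it is counted?

Unless something else is named, an energy here is an electronic energy at ωB97M-V/def2-TZVP on geometries from B3LYP-D3(BJ)/def2-SVP in the gas phase and a barrier is counted from the separated molecules. This step faces a 19.8 kcal/mol barrier at ωB97M-V/def2-TZVP//B3LYP-D3(BJ)/def2-SVP in the gas phase, in electronic energy, above the separated molecules.

The bare electronic energy is the bottom rung of a ladder. Zero-point energy is the energy of vibration that a molecule keeps even in its lowest vibrational state. The first correction brings a 20.4 kcal/mol barrier at ωB97M-V/def2-TZVP//B3LYP-D3(BJ)/def2-SVP in the gas phase, in electronic energy with zero-point energy, above the separated molecules. Thermal terms come next, and the step has a 20.0 kcal/mol barrier at ωB97M-V/def2-TZVP//B3LYP-D3(BJ)/def2-SVP in the gas phase, in enthalpy, above the separated molecules. The next rung holds a 34.0 kcal/mol barrier at ωB97M-V/def2-TZVP//B3LYP-D3(BJ)/def2-SVP in the gas phase, in free energy (harmonic, 1 atm), above the separated molecules. A different treatment of the low modes gives a 35.0 kcal/mol barrier at ωB97M-V/def2-TZVP//B3LYP-D3(BJ)/def2-SVP in the gas phase, in free energy (low modes after Grimme, 1 atm), above the separated molecules. A change of standard state leads to a 32.1 kcal/mol barrier at ωB97M-V/def2-TZVP//B3LYP-D3(BJ)/def2-SVP in the gas phase, in free energy (harmonic, 1 M), above the separated molecules. With both choices made, the step has a 33.1 kcal/mol barrier at ωB97M-V/def2-TZVP//B3LYP-D3(BJ)/def2-SVP in the gas phase, in free energy (low modes after Grimme, 1 M), above the separated molecules.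

From where is the barrier counted? So far the zero has been the separated molecules. The two partners also form a complex at the reactant end of the path, and from that minimum the same saddle point has a 30.2 kcal/mol barrier at ωB97M-V/def2-TZVP//B3LYP-D3(BJ)/def2-SVP in the gas phase, in electronic energy, above the complex of the two partners. Its counterpart on the last free-energy rung but one is a 31.4 kcal/mol barrier at ωB97M-V/def2-TZVP//B3LYP-D3(BJ)/def2-SVP in the gas phase, in free energy (harmonic, 1 M), above the complex of the two partners.

How far apart do the two zeros lie at the level of the geometries? Counted from the complex of the two partners the barrier in electronic energy at B3LYP-D3(BJ)/def2-SVP in the gas phase is 14.0 kcal/mol higher than counted from the separated molecules. Keep basis-set superposition in mind: with a double-zeta basis, partners that sit close use each other's basis functions, so the complex and the saddle point both come out a few kcal/mol too low relative to the separated molecules.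

Where does the step lead? The path has a -93.8 kcal/mol reaction energy at B3LYP-D3(BJ)/def2-SVP in the gas phase, in electronic energy, between the minima at the two ends of the path. The step has a -98.4 kcal/mol reaction energy at ωB97M-V/def2-TZVP//B3LYP-D3(BJ)/def2-SVP in the gas phase, in electronic energy, between the minima at the two ends of the path.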